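The forecaster pictured a six-centre group transfer at the first sight of the two structures. Partner A is `O[CH2:2][CH2:8][OH:7]`, which bears C2, H7, O7 and C8, and partner B is `[O:4]=[C:3](O)O`, which bears C3 and O4. As drawn, C2 carries one hydroxyl group and is bonded to C8, which carries O7, while C3 already carries two hydroxyl groups and a double bond to O4. Two bonds form, C2-C3 and H7-O4, and two break, C2-C8 and O7-H7. C8-O7 rises to a double bond and C3-O4 drops to a single bond. The reacting atoms C3, O4, H7, O7, C8 and C2 form a ring of six atoms. C3 ends up with three hydroxyl groups and a hydroxymethyl group, and C8 leaves as formaldehyde.

The forecaster judged the breaking of a saturated carbon-carbon bond to be the expensive part of the step. It expected C2 to have no stabilisation beyond its one hydroxyl group. The forecaster reasoned that O7 would become a developing carbonyl and O4 a developing hydroxyl. It argued that this proton transfer would let fragmentation and addition proceed in one motion, but that it could not make up for a poor nucleophile and the lack of conjugation. The forecaster inferred its figure for the barrier from this balance. The forecaster thought the new carbon with its three hydroxyl groups much less stable than the carbonyl of carbonic acid. It reasoned that formaldehyde alone would not compensate. The step should therefore be endothermic, and the transition state should be late, on the product side. The forecaster expected C2-C3 to be already fairly short and C2-C8 to be clearly stretched at that point, both at partial-bond distances typical of a carbon transfer.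

Energies are given in electronic energy at ωB97M-V/def2-TZVP//B3LYP-D3(BJ)/def2-SVP in the gas phase, unless something else is named, and a barrier is counted from the complex of the two partners. Deforming the two partners has its price: the electronic distortion energy of partner B at B3LYP-D3(BJ)/def2-SVP in the gas phase, 30.2 kcal/mol, is smaller than that of partner A, 117.3 kcal/mol. Against that cost stands an electronic interaction energy of -77.8 kcal/mol between the two distorted partners at the transition state at B3LYP-D3(BJ)/def2-SVP in the gas phase. For the climb itself, on the geometries optimised at B3LYP-D3(BJ)/def2-SVP, the saddle point's and those of the minima on both sides, the barrier in electronic energy above the complex of the two partners in the gas phase comes to 91.2 kcal/mol at B3LYP-D3(BJ)/def2-SVP, 94.3 kcal/mol at M06-2X/def2-TZVP and 96.0 kcal/mol at ωB97M-V/def2-TZVP. The blind forecast of 49.0 kcal/mol for the barrier in electronic energy above the complex of the two partners at ωB97M-V/def2-TZVP//B3LYP-D3(BJ)/def2-SVP in the gas phase lies 47.0 kcal/mol under the calculated value. The step carries a 31.0 kcal/mol reaction energy in electronic energy between the minima at the two ends of the path at ωB97M-V/def2-TZVP//B3LYP-D3(BJ)/def2-SVP in the gas phase.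

For the new carbon-carbon bond, the optimised structures give C2-C3 at 1.53 Å at the product end of the path and C2-C3 at 2.19 Å at the transition state. The forecast of 2.00 Å for C2-C3 is 0.19 Å shorter than the calculated value. The carbon-carbon bond that breaks runs from C2-C8 at 1.53 Å at the reactant end of the path to C2-C8 at 2.27 Å at the transition state. The forecast of 2.15 Å for C2-C8 is 0.12 Å shorter than the calculated value and counts as a hit. The proton moves between O7 and O4 with O7-H7 at 1.35 Å and H7-O4 at 1.07 Å.

By bond order is meant the Wiberg bond order in the IAO basis, by charge the IAO charge, at B3LYP-D3(BJ)/def2-SVP. The forming bonds show a C2-C3 bond order of 0.39 at the transition state and an H7-O4 bond order of 0.57. The breaking bonds show a C2-C8 bond order of 0.34 and an O7-H7 bond order of 0.28. The two carbon-oxygen bonds of the ring show a C8-O7 bond order of 1.53 and a C3-O4 bond order of 1.24. For the carbon-carbon bonds, C2-C3 has made 42% of its change in bond order, and C2-C8 has made 66% of its change in bond order. For the two bonds to the proton, H7-O4 has made 70% of its change in bond order, and O7-H7 has made 71% of its change in bond order. The four forming and breaking bonds have made 62% of their change in bond order on average. The blind forecast that the transition state would be late holds: the saddle point is late.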